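`c1ccc([C:6](=[O:8])[N-:5][N+:2]#[C:3]c2ccccc2)cc1`

The bond to be made is C3-O8 and none has to be broken outright, in the reaction drawn as `c1ccc([C:6](=[O:8])[N-:5][N+:2]#[C:3]c2ccccc2)cc1>>c1ccc(-[c:6]2[o:8][c:3](-c3ccccc3)[n:2][n:5]2)cc1`. As drawn, from left to right, this step is a ring closure of an N-acyl nitrile imine to a 1,3,4-oxadiazole.

What does the drawing show at the two ends? In the reactant the atoms run as an open chain, O8, C6, N5, N2, C3, with a formal negative charge on N5 and a formal positive charge on N2. C3 and C6 each carry a phenyl group. C3 and O8 are the two ends of the chain, so joining them closes a ring. The product holds a five-membered ring with two carbons, two nitrogens and one oxygen.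

Which other bonds have to change for that ring to appear? C6-O8 drops to a single bond. N5-C6 rises to a double bond. C3-N2 is drawn as a triple bond in the reactant and as a double bond in the ring of the product.

How high is the pass between these two structures, and what exactly is being quoted when one number is named? Barriers are counted from the reactant at its lowest located minimum; unless something else is named they are given in electronic energy, in the gas phase, at ωB97M-V/def2-TZVP//B3LYP-D3(BJ)/def2-SVP. On that footing the ring closure meets a barrier in electronic energy above the reactant at its lowest located minimum at ωB97M-V/def2-TZVP//B3LYP-D3(BJ)/def2-SVP in the gas phase that comes to 5.1 kcal/mol.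

What happens when the bare electronic energy gives way to the other kinds? With zero-point energy included, the calculation places a barrier in electronic energy with zero-point energy above the reactant at its lowest located minimum at ωB97M-V/def2-TZVP//B3LYP-D3(BJ)/def2-SVP in the gas phase that comes to 4.7 kcal/mol. The next kind brings a barrier in enthalpy above the reactant at its lowest located minimum at ωB97M-V/def2-TZVP//B3LYP-D3(BJ)/def2-SVP in the gas phase that comes to 4.1 kcal/mol.

The free energy of activation is the free-energy difference between the saddle point and the starting minimum, the quantity that enters a rate. For this step the value is a barrier in free energy (harmonic, 1 atm) above the reactant at its lowest located minimum at ωB97M-V/def2-TZVP//B3LYP-D3(BJ)/def2-SVP in the gas phase that comes to 5.9 kcal/mol. How far does that correction reach at the level of the geometry? Going from electronic energy to free energy (harmonic, 1 atm) at B3LYP-D3(BJ)/def2-SVP in the gas phase moves the barrier, counted from the reactant at its lowest located minimum, by 0.7 kcal/mol, which counts as about the same.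

What do the treatment of low modes and the standard state do? Handling the low modes the other way yields a barrier in free energy (low modes after Grimme, 1 atm) above the reactant at its lowest located minimum at ωB97M-V/def2-TZVP//B3LYP-D3(BJ)/def2-SVP in the gas phase that comes to 5.5 kcal/mol. The other standard state, with harmonic modes, yields a barrier in free energy (harmonic, 1 M) above the reactant at its lowest located minimum at ωB97M-V/def2-TZVP//B3LYP-D3(BJ)/def2-SVP in the gas phase that comes to 5.9 kcal/mol. With both choices changed, the step has a barrier in free energy (low modes after Grimme, 1 M) above the reactant at its lowest located minimum at ωB97M-V/def2-TZVP//B3LYP-D3(BJ)/def2-SVP in the gas phase that comes to 5.5 kcal/mol.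

From where else can the count begin? The minimum at the reactant end of the path is a starting point of its own. From there the step has a barrier in electronic energy above the minimum at the reactant end of the path at ωB97M-V/def2-TZVP//B3LYP-D3(BJ)/def2-SVP in the gas phase that comes to 5.1 kcal/mol.

Where does the step lead once C3-O8 stands?

The step has a reaction energy in electronic energy between the minima at the two ends of the path at ωB97M-V/def2-TZVP//B3LYP-D3(BJ)/def2-SVP in the gas phase that comes to -40.9 kcal/mol.

It also has a reaction energy in electronic energy between the minima at the two ends of the path at B3LYP-D3(BJ)/def2-SVP in the gas phase that comes to -32.2 kcal/mol.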